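The forecaster had the drawn structures, the list of bonds that change, the level of theory and the medium. It had no energy, no length and no bond order from the calculation.

Who reacts with whom? In the names used from here on, partner A is `[H]/[C-:8]=[O+:9]\[H]`, which bears C8 and O9, and partner B is `CO[CH:6](N)O`, which bears H6 and C6. As drawn, C8 bears a formal negative charge and a single hydrogen, and O9 bears a formal positive charge and a hydrogen of its own. C6 carries a methoxy group, an amino group, a hydroxyl group and H6. The product is `COC(N)(O)CO`.

What has to happen at these atoms? C6-H6 breaks, C8-H6 forms and C6-C8 forms, so C8 ends up between C6 and H6.

What did the forecaster make of the look of the transition state? The forecaster pictured H6 bridging the two carbon atoms. It reasoned that the three heteroatom groups on C6 could spread out any positive charge left there as H6 departs, so that H6 should move before the carbon-carbon bond is complete. The forecaster expected the new carbon-carbon contact to be long and the new bond to hydrogen to be only partly made. With the hydrogen pictured about midway between the carbons, the forecaster judged that the transition state would be central.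

What did it make of the height of the barrier? The forecaster argued that a ready loss of H6 from C6 and a strongly electrophilic C8 should keep the cost down, and it expected a value between the extremes.

Now to the optimised saddle point, beginning with the bond to hydrogen. There the geometry has C8-H6 measuring 1.23 Å at the transition state, against C8-H6 measuring 1.10 Å at the product end of the path. The blind forecast of 1.40 Å for C8-H6 at the transition state was 0.17 Å too long.

How long is the bond that H6 is leaving? The same structure shows C6-H6 measuring 1.40 Å, while the starting complex has C6-H6 measuring 1.11 Å at the reactant end of the path.

Where do the two carbon atoms stand? The calculation finds C6-C8 measuring 2.36 Å at the transition state, set beside C6-C8 measuring 1.54 Å at the product end of the path. On this distance, the blind forecast of 2.25 Å for C6-C8 at the transition state was 0.11 Å too short, which counts as a hit.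

How far have the bonds come? A convention is needed for that: by bond order is meant the Wiberg bond order in the IAO basis, by charge the IAO charge, at B3LYP-D3(BJ)/def2-SVP. Counted in this way, C8-H6 has made 64% of its change in bond order at the transition state, and C6-H6 has made 63% of its change in bond order. For the carbon-carbon bond, C6-C8 has made 42% of its change in bond order. Over the whole set, the three forming and breaking bonds have made 56% of their change in bond order on average. As for the place of the saddle point along the path, the blind forecast that the transition state would be central holds: this is a central transition state.

How does charge move between the two molecules? In the computed charges, partner A has taken up 0.23 e of charge at the transition state, and partner B has given up 0.23 e of charge at the transition state.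

How high is the climb? A word on the energies comes before the answer: unless something else is named, an energy here is an electronic energy at ωB97M-V/def2-TZVP on geometries from B3LYP-D3(BJ)/def2-SVP in the gas phase, and a barrier is counted from the complex of the two partners. The reaction as a whole comes with a -69.6 kcal/mol reaction energy in electronic energy between the minima at the two ends of the path at ωB97M-V/def2-TZVP//B3LYP-D3(BJ)/def2-SVP in the gas phase. The saddle point stands for a barrier of 20.7 kcal/mol in electronic energy above the complex of the two partners at ωB97M-V/def2-TZVP//B3LYP-D3(BJ)/def2-SVP in the gas phase. The blind forecast of 28.0 kcal/mol for the barrier in electronic energy above the complex of the two partners at ωB97M-V/def2-TZVP//B3LYP-D3(BJ)/def2-SVP in the gas phase was 7.3 kcal/mol too high.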